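At the reactant end of the path, before any bond has started to change, the whole system is one molecule, and the step as drawn is `C[C@H](c1ccc(F)cc1)[CH:7]=[O+:1][BH-:5](C)C>>C[C@H](c1ccc(F)cc1)[CH2:7][O:1][B:5](C)C`. The step drawn here, read from left to right, is a hydride shift from boron to carbon in the Lewis adduct of a borane and a carbonyl compound.

The reactant, `C[BH-:5](C)[O+:1]=[CH:7][C@H](C)c1ccc(F)cc1`, is built around a chain of three heavy atoms: C7, O1 and B5. C7 is the carbon of an aldehyde group. It carries one hydrogen of its own, which bears no label and stays in place, and it is double-bonded to O1. O1 has two neighbours, C7 and B5, and carries a formal positive charge. B5 has four neighbours, namely O1, H5 and two methyl groups, and carries a formal negative charge. H5 and C7 are not bonded at this end of the path: the route between them runs through B5 and O1.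

Next to C7 stands a stereocentre. This carbon carries a hydrogen, a methyl group and a phenyl ring with fluorine para to the point of attachment. None of its bonds is among those that change, and its drawn configuration is the same on both sides of the reaction.

Now the changes themselves. H5-C7 forms and B5-H5 breaks, which moves H5 from boron to carbon. C7-O1 drops to a single bond. B5-O1 is drawn as a single bond on both sides, and O1 stays attached to B5 throughout, so nothing leaves and the product is again one molecule.

That product is `C[B:5](C)[O:1][CH2:7][C@H](C)c1ccc(F)cc1`. C7 is now a methylene carbon: it carries the former H5 and the hydrogen it had from the start, and it is bonded to O1 and to the stereocentre. O1 has the same two neighbours as in the reactant, and its formal charge is gone. B5 has three neighbours, O1 and the two methyl groups, and it carries no formal charge either. The aldehyde carbon of the reactant has thus become the carbon of an alkoxy group on boron.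

How far a bond has come means the share that it has made of its change in Wiberg bond order between the path's two ends; energies are electronic, at B3LYP-D3(BJ)/def2-SVP, in the gas phase, counted from the minimum at the reactant end of the path. The barrier comes to 11.5 kcal/mol, the reaction energy to -46.0 kcal/mol. The saddle point has H5-C7 at 1.92 Å (bond order 0.10) and B5-H5 at 1.25 Å (bond order 0.80). On the mean the two forming and breaking bonds have come 12% of their way at the saddle point; the 85 steps of its class computed alike show a median of 10%, eight of ten between 4% and 14%: this step lies inside that span. Up to a reaction energy of -37.5 kcal/mol, their median, these steps make up the more downhill half, with saddle points at a median of 12%; the other half at 10%: 2 points apart, the more downhill half the further along, but step by step the tie is weak (a correlation of -0.16 between reaction energy and progress; short of -0.50): in this class the two halves do not part clearly; this step is of the more downhill half. Beside two other classes computed alike, from the most downhill on, each with its median reaction energy and the median of how far the bonds have come at its saddle points: this step's own class, 85 steps: -37.5 kcal/mol, 10%; 468 steps of the kind a 1,3-dipolar cycloaddition of an azide to an alkene: -20.4 kcal/mol, 35%; 482 steps of the kind a retro-hetero-Diels-Alder loss of carbon dioxide from a 3,6-dihydro-2-pyranone to a diene: -0.4 kcal/mol, 53%. Within 6 points of the median of this step's class: there lie eight of ten or more of its steps, and so much a next step of the class has to allow for.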